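Let us put on the board what the forecaster could see and what was hidden. Visible were the drawn structures, the list of bonds that change, the method and the question. Hidden was every number of the calculation. The starting material is `O=C1C[CH2:3][C:6](=O)[CH2:5][C:9]1=O`, a six-membered ring with three carbonyl groups. The products are `O=[C:6]=[CH2:5]` and `O=C1C[CH2:3][C:9]1=O`. We read the step off the drawing: C3-C6 breaks, C5-C9 breaks, and C3-C9 forms. The pair C5 and C6 leaves with its oxygen, and what remains closes to a four-membered ring with two neighbouring carbonyl groups.

Now the reasoning from these structures alone. The forecaster reasoned that two carbon-carbon single bonds are given up for one new one. It reasoned that the small ring with two adjacent carbonyl groups would be costly, and that the cumulated double bonds of the departing fragment would pay back only part of this. The forecaster pictured a cyclic array with poor overlap, in which the carbonyl groups at C6 and C9 should soften the climb only slightly. The barrier was therefore expected to lie above that of an ordinary pericyclic step. Since the forecaster judged the reaction to cost energy, it expected a transition state that looks like the products, with both breaking bonds long. Of the two, C5-C9 should be the more stretched and C3-C6 somewhat less.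

We turn to the calculation and begin with geometry. At the saddle point the reacting atoms C3, C6, C5 and C9 form a ring of four atoms, and the structure has a single imaginary frequency of 498i cm-1. We take the bond that frees the methylene end C5. In the starting ring we find C5-C9 at 1.52 Å at the reactant end of the path, and the optimised saddle point has C5-C9 at 2.37 Å at the transition state. On this distance, the forecast of 2.35 Å for C5-C9 is 0.02 Å shorter than the calculated value and counts as a hit. The other bond to be cut joins C3 to the carbonyl carbon C6. It starts as C3-C6 at 1.52 Å at the reactant end of the path, and at the top of the path we have C3-C6 at 2.10 Å at the transition state. The forecast of 2.15 Å for C3-C6 is 0.05 Å longer than the calculated value and counts as a hit. The closing contact completes the set, with C3-C9 at 2.04 Å.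

Next we ask how high this point lies. One convention for the board: the level is ωB97M-V/def2-TZVP//B3LYP-D3(BJ)/def2-SVP in the gas phase and the energies are given in electronic energy, unless something else is named; a barrier is counted from the minimum at the reactant end of the path. The climb comes out as an 87.7 kcal/mol barrier in electronic energy above the minimum at the reactant end of the path at ωB97M-V/def2-TZVP//B3LYP-D3(BJ)/def2-SVP in the gas phase. For the height, then, the blind forecast of 70.0 kcal/mol for the barrier in electronic energy above the minimum at the reactant end of the path at ωB97M-V/def2-TZVP//B3LYP-D3(BJ)/def2-SVP in the gas phase lies 17.7 kcal/mol under the calculated value. The far side of the path completes the energy picture, with a reaction energy in electronic energy between the minima at the two ends of the path at ωB97M-V/def2-TZVP//B3LYP-D3(BJ)/def2-SVP in the gas phase that comes to 39.5 kcal/mol.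

What remains is where on the path the saddle point sits, and for that we need bond orders. A word on what they mean: the bond orders are of Wiberg's kind, in the IAO basis and the charges are IAO charges, at B3LYP-D3(BJ)/def2-SVP. Bond by bond, C5-C9 has covered 80% of the way to its product bond order at the transition state, and C3-C6 has covered 66% of the way to its product bond order. For the new bond, C3-C9 has covered 42% of the way to its product bond order. Over the set, the three forming and breaking bonds have made 62% of their change in bond order on average. As to the position of the saddle point, the blind forecast that the transition state would be late holds: the transition state is late.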